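The bonds to make and break come straight off the drawing: `C[N+:1](=[CH2:7])[N-:5]C(=O)C(F)(F)F.C[CH:4]=[CH2:3]>>C[N:1]1[CH2:7][C@@H:4](C)[CH2:3][N:5]1C(=O)C(F)(F)F`. Two bonds form, C7-C4 and N5-C3, and none breaks. C7-N1 drops to a single bond, and C4-C3 drops to a single bond. On the left, N1 carries a methyl group and a formal plus charge, C7 is a methylene end, and N5 carries a formal minus charge and the trifluoroacetyl group. In the other partner, C4 bears the methyl group and C3 is a methylene end. So C7 ends up joined to C4, N5 ends up joined to C3, and a five-membered ring closes with N1, C7, C4, C3 and N5 in it. The step drawn here, read from left to right, is a 1,3-dipolar cycloaddition of an azomethine imine to an alkene.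

The saddle point for this joining has the endo shape. It was optimised, along with the minima on both sides, at B3LYP-D3(BJ)/def2-SVP in the gas phase. Every other level here is a single point on those structures. Anyone planning this reaction has two questions. How high is the barrier? And how much does the figure change when the level changes? Unless something else is named, barriers are counted from the separated molecules and given in electronic energy, in the gas phase, at B3LYP-D3(BJ)/def2-SVP.

Take the size of each shift before the barriers themselves. Starting with the dispersion term, at B3LYP-D3(BJ)/def2-SVP, in electronic energy, the D3(BJ) dispersion term lowers the barrier, counted from the separated molecules, by 8.5 kcal/mol. The next single point brings another name into play. Set against B3LYP-D3(BJ)/def2-SVP, M06-2X/6-311+G(d,p)//B3LYP-D3(BJ)/def2-SVP raises the barrier, counted from the separated molecules, by 4.6 kcal/mol; both barriers are in electronic energy in the gas phase. Keeping that name and changing the basis set, set against B3LYP-D3(BJ)/def2-SVP, M06-2X/def2-TZVP//B3LYP-D3(BJ)/def2-SVP raises the barrier, counted from the separated molecules, by 6.8 kcal/mol; both barriers are in electronic energy in the gas phase. The last shift belongs to a level from another family: set against B3LYP-D3(BJ)/def2-SVP, ωB97X-D/def2-SVP//B3LYP-D3(BJ)/def2-SVP raises the barrier, counted from the separated molecules, by 2.9 kcal/mol; both barriers are in electronic energy in the gas phase.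

With the shifts in hand, what does the barrier itself come to at each level? Level after level on the same structures (the saddle point and the minima on both sides, from B3LYP-D3(BJ)/def2-SVP), the barrier in electronic energy above the separated molecules in the gas phase reads 6.6 kcal/mol at B3LYP-D3(BJ)/def2-SVP, 15.1 kcal/mol at B3LYP/def2-SVP, 11.2 kcal/mol at M06-2X/6-311+G(d,p), 13.4 kcal/mol at M06-2X/def2-TZVP and 9.5 kcal/mol at ωB97X-D/def2-SVP.

Now the other end of the step, the five-membered product against the two starting molecules. The calculation starts from a reaction energy of -44.3 kcal/mol in electronic energy between the separate, relaxed molecules of the two sides at B3LYP-D3(BJ)/def2-SVP in the gas phase. The next single point brings a reaction energy of -36.5 kcal/mol in electronic energy between the separate, relaxed molecules of the two sides at B3LYP/def2-SVP//B3LYP-D3(BJ)/def2-SVP in the gas phase. Then comes a reaction energy of -45.6 kcal/mol in electronic energy between the separate, relaxed molecules of the two sides at M06-2X/6-311+G(d,p)//B3LYP-D3(BJ)/def2-SVP in the gas phase. After it stands a reaction energy of -42.9 kcal/mol in electronic energy between the separate, relaxed molecules of the two sides at M06-2X/def2-TZVP//B3LYP-D3(BJ)/def2-SVP in the gas phase. Closing the row is a reaction energy of -52.6 kcal/mol in electronic energy between the separate, relaxed molecules of the two sides at ωB97X-D/def2-SVP//B3LYP-D3(BJ)/def2-SVP in the gas phase.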